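The bonds to be made and changed are named by the atom labels of the reaction as drawn, `N/[N:8]=[C:1](\N)[C:6](O)=[CH2:3]>>N[N:8]1[CH2:3][C:6](O)=[C:1]1N`. A carbon-nitrogen bond forms, a carbon-carbon single bond becomes a double bond, a carbon-carbon double bond becomes a single bond and a carbon-nitrogen double bond becomes a single bond: this pattern the step shares with the other members of its class, steps that start from one molecule, all from a public data set, all recomputed at one level. The sorting looks at the changing bonds and at which of them share an atom, at nothing beyond in the molecule; the members hold up to 9 non-hydrogen atoms.

Of the four bonds that change, C3-N8 is the one that is made, and the other three keep their atoms and change their order. The reactant is an open chain whose backbone runs C3, C6, C1, N8, with double bonds at C6-C3 and C1-N8 on either side of the single bond C1-C6. C3 is a methylene end, bonded to C6 and to two hydrogens. C6 bears a hydroxyl group, C1 bears an amino group, and N8 bears a second amino group through a nitrogen-nitrogen single bond. The new bond C3-N8 forms between the two ends of that backbone. C6-C3 drops to a single bond, C1-C6 rises to a double bond, and C1-N8 drops to a single bond. The product contains a ring of four atoms, closed by the new bond. C6 and C1 are now the doubly bonded pair of the ring, bearing the hydroxyl and amino groups, C3 is a ring methylene, and N8 is a ring nitrogen bonded to C3, C1 and its amino nitrogen.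

The two barriers are taken from the minimum at the reactant end of the path; one level serves throughout, B3LYP-D3(BJ)/def2-SVP in the gas phase, for geometries and harmonic frequencies too; in this class one molecule passes through the saddle point. At absolute zero the vibrations still hold energy, the zero-point energy; its change up to the saddle point corrects the electronic barrier. With zero-point energy the barrier of this step reads 50.3 kcal/mol, in electronic energy 51.7 kcal/mol: they differ by the correction, -1.4 kcal/mol. The class is counted over 212 steps: their median correction is -1.3 kcal/mol, and four in five of them fall between -2.0 kcal/mol and -0.8 kcal/mol; the step told here lies inside that range. With only the electronic barrier of a further step in hand: take off 1.3 kcal/mol, keep 0.7 kcal/mol as margin; at least four of five counted steps lay inside. Here: 51.7 kcal/mol less 1.3 kcal/mol leaves 50.4 kcal/mol, against 50.3 kcal/mol computed: 0.1 kcal/mol apart, inside the margin.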